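As drawn, the reaction is `C[C:10]1=[C:5](Br)[C@@:7]2(C(F)(F)F)[C:4](=O)[O:2][C@@H:1]1[CH:6]=[CH:3]2>>O=[C:4]=[O:2].C[c:10]1[cH:1][cH:6][cH:3][c:7](C(F)(F)F)[c:5]1Br`. The reactant carries its groups on or beside the atoms that react. C7 bears the trifluoromethyl group and is bonded to C3, to C5 and to the carbonyl carbon C4. C4 holds a carbonyl oxygen and a single bond to O2, and O2 is bonded to C1. C1 bears one hydrogen and is bonded to C6 and C10. Beside C7 stands C5, which bears bromine; beside C1 stands C10, which bears a methyl group. C5 and C10 share a double bond, and a further double bond joins C3 and C6, both of which carry hydrogen. C7 and C1 are linked through three separate chains of atoms: C4 and O2, C5 and C10, C3 and C6. In the reaction two bonds break, C7-C4 and C1-O2. C4 and O2 leave as carbon dioxide, and O2-C4 rises to a double bond. The remaining carbons C1, C3, C5, C6, C7 and C10 make up a new benzene ring, in which C1 bears its hydrogen and C7 the trifluoromethyl group. C1 and C7 each have four neighbouring atoms in the reactant and three in the product.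

Of this reaction's class 47 reactions are computed by us and summarised on a card (the numbers of one class's reactions, counted together); each is, as drawn, a retro-Diels-Alder loss of carbon dioxide from the bicyclic adduct of a 2-pyrone and an alkyne; without exception they start from the adduct of 2-pyrone, or a 2-pyrone with one group at position 3, 4, 5 or 6, and a disubstituted alkyne; in all they have 11 to 15 non-hydrogen atoms. Electronic energies throughout, at ωB97M-V/def2-TZVP//B3LYP-D3(BJ)/def2-SVP in the gas phase; barriers are measured from the minimum at the reactant end of the path. Eight of ten barriers of the card lie between 16.9 kcal/mol and 21.3 kcal/mol; the median is 19.2 kcal/mol. As an estimate for a member left out, the median of the others has a mean absolute error of 1.9 kcal/mol; for 68% of the members it lies within two kcal/mol. The other members' median gives this reaction 19.2 kcal/mol. Computed for this reaction itself, the barrier is 21.0 kcal/mol. This barrier lies inside the span in which eight of ten of the card's barriers lie. The estimate is 1.8 kcal/mol too low; this miss is about as large as the card's mean error, 1.9 kcal/mol. At the saddle point, C7-C4 measures 1.67 Å to 1.81 Å in eight of ten of the card's reactions, 1.73 Å by the card's estimate and 1.81 Å in the calculation; C1-O2 measures 1.88 Å to 1.96 Å in eight of ten of the card's reactions, 1.93 Å by the card's estimate and 1.91 Å in the calculation.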